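The forecaster's first thought on seeing `CCC/[C:4](C)=[S+:2]/[O-:9].CCOC(=O)[C:7]#[CH:1]>>CCC[C@:4]1(C)[S:2][O:9][CH:1]=[C:7]1C(=O)OCC` was that both new bonds would form in the same step. As drawn, from left to right, this step is a 1,3-dipolar cycloaddition of a sulfine (a thiocarbonyl oxide) to an alkyne. Partner A is `CCC/[C:4](C)=[S+:2]/[O-:9]`, which bears S2, C4 and O9, and partner B is `[CH:1]#[C:7]C(=O)OCC`, which bears C1 and C7.

Reading the drawing, for my own later use: C4 carries a propyl group and a methyl group, and it is bonded to S2, which also carries O9. C1 and C7 are the two alkyne carbons. The ester group stands on C7, and C1 carries a hydrogen. Two new bonds form, C4-C7 and O9-C1. C4-S2 drops to a single bond, and C7-C1 drops to a double bond. The product ring holds five atoms: C4, S2, O9, C1 and C7. C4 ends up bonded to the propyl group, the methyl group, S2 and C7.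

Now the forecast, kept to its reasoning. The forecaster reasoned that the ester would spread developing negative charge from C7 into its carbonyl. The forecaster argued that the softer carbon end C4 should pair with C7. The harder oxygen end O9 was expected to lag on its way to the unsubstituted C1. The forecaster concluded that C4-C7 should be the shorter forming distance and that O9-C1 should be the longer one. The forecaster reasoned that using up a weak dipole and turning the alkyne into a ring alkene should release a lot of energy, and that this would push the transition state toward the reactant side. The forecaster inferred that the transition state should be early. The forecaster reasoned from the pairing of a reactive aliphatic sulfine with an activated alkyne to a figure for the barrier above the complex of the two partners.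

On to the calculation, which locates a saddle point with a single imaginary frequency of 455i cm-1. For the carbon-carbon contact the optimised structure has C4-C7 measuring 2.53 Å at the transition state, and the forecast of 2.20 Å for C4-C7 came out 0.33 Å too short. The closed ring has C4-C7 measuring 1.53 Å at the product end of the path. On the oxygen side the saddle point carries O9-C1 measuring 1.84 Å at the transition state, and the forecast of 2.40 Å for O9-C1 came out 0.56 Å too long. The closed ring then has O9-C1 measuring 1.33 Å at the product end of the path.

How far have the bonds come at the saddle point? One definition to fix here: by bond order is meant the Wiberg bond order in the IAO basis, by charge the IAO charge, at B3LYP-D3(BJ)/def2-SVP. The two new contacts show a bond order of 0.21 for C4-C7 at the transition state and a bond order of 0.47 for O9-C1. The three bonds already present in partner A and partner B carry a bond order of 1.38 for C4-S2, a bond order of 2.35 for C7-C1 and a bond order of 1.07 for S2-O9. In terms of progress, C4-C7 stands at 21% of its change in bond order, and O9-C1 stands at 40% of its change in bond order. The step has a synchronicity of 0.68 at the transition state. In the motion across the saddle point, C4-C7 makes up 24% of the stretching of the two forming bonds in the imaginary mode, and O9-C1 makes up 76% of the stretching of the two forming bonds in the imaginary mode. On average the two forming bonds stand at 30% of their change in bond order at the transition state, and the blind forecast that the transition state would be early holds: the transition state is early.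

Where does the charge go? Partner A has given up 0.15 e of charge at the transition state, and partner B has taken up 0.15 e of charge at the transition state.

Energies next, with the convention written down once: energies are given in electronic energy at ωB97M-V/def2-TZVP//B3LYP-D3(BJ)/def2-SVP in the gas phase, unless something else is named, and a barrier is counted from the complex of the two partners. For the orbitals of the two partners, the gap from the HOMO of partner B to the LUMO of partner A at B3LYP-D3(BJ)/def2-SVP, 6.1 eV, is larger than the gap from the HOMO of partner A to the LUMO of partner B at B3LYP-D3(BJ)/def2-SVP, 5.0 eV. Bending the partners into their saddle-point shapes has a price, and the electronic distortion energy of partner B at B3LYP-D3(BJ)/def2-SVP in the gas phase, 9.8 kcal/mol, is smaller than that of partner A, 14.6 kcal/mol. Between the two distorted partners the calculation has an electronic interaction energy of -19.2 kcal/mol between the two distorted partners at the transition state at B3LYP-D3(BJ)/def2-SVP in the gas phase. Across the whole step it arrives at a -51.2 kcal/mol reaction energy in electronic energy between the minima at the two ends of the path at ωB97M-V/def2-TZVP//B3LYP-D3(BJ)/def2-SVP in the gas phase.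

How high is the climb from the complex? With the saddle point and the minima on both sides kept as optimised at B3LYP-D3(BJ)/def2-SVP, the barrier in electronic energy above the complex of the two partners in the gas phase comes to 15.6 kcal/mol at B3LYP-D3(BJ)/def2-SVP, 17.3 kcal/mol at B3LYP/6-31G(d), 23.7 kcal/mol at M06-2X/def2-TZVP, 14.0 kcal/mol at PBE0-D3(BJ)/def2-SVP and 23.6 kcal/mol at ωB97M-V/def2-TZVP. The blind forecast of 17.0 kcal/mol for the barrier in electronic energy above the complex of the two partners at ωB97M-V/def2-TZVP//B3LYP-D3(BJ)/def2-SVP in the gas phase came out 6.6 kcal/mol too low.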